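Take a look at the two molecules on the board before we talk about any energy. One is `O=C1CC[N+:6](=[CH2:2])[N-:7]1`, a five-membered ring that holds two bonded nitrogens, N6 and N7. What sits on them? N6 bears the formal positive charge and a double bond out of the ring to the methylene carbon C2, while N7 bears the formal negative charge and stands next to the ring's carbonyl group. The other molecule is `C[Se][CH:9]=[CH2:4]`. Here the methylseleno group stands on C9, and C4 is the methylene end of the double bond.

Which atoms can join up? C2 and N7 must each take one alkene carbon, and that gives you a fork. In one direction C2-C4 and N7-C9 form, and the carbon bearing selenium ends up bonded to nitrogen: `O=C1CC[N+:6](=[CH2:2])[N-:7]1.C[Se][CH:9]=[CH2:4]>>C[Se][C@H:9]1[N:7]2C(=O)CC[N:6]2[CH2:2][CH2:4]1`. In the other direction C2-C9 and N7-C4 form, and that carbon ends up bonded to carbon: `O=C1CC[N+:6](=[CH2:2])[N-:7]1.C[Se][CH:9]=[CH2:4]>>C[Se][C@@H:9]1[CH2:2][N:6]2CCC(=O)[N:7]2[CH2:4]1`. Either way C2-N6 drops to a single bond, and C4-C9 drops to a single bond. Each direction comes in two shapes, endo and exo. You have four paths from the same pair of molecules, and they go by these names: the exo substituted carbon at nitrogen path, the endo substituted carbon at carbon path, the exo substituted carbon at carbon path and the endo substituted carbon at nitrogen path.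

What might a forecaster who sees only these drawings guess? The forecaster reasoned that selenium would push electron density onto C4 and that C2 would carry the cationic character of the dipole. It expected that C2-C4 would form most easily, with C9 bonding to N7. It reasoned that the two paths with the substituted carbon at nitrogen should have the lower barriers. Within that pair the forecaster expected the endo path to lie below the exo path. The forecaster thought that the selenium lone pairs would interact with the positive charge developing at C2. For the other pair the forecaster argued that endo would press the large selenium against the five-membered ring and that exo would be the less bad option.

Unless the sentence names something else, read every energy as electronic energy at ωB97M-V/def2-TZVP on geometries from B3LYP-D3(BJ)/def2-SVP in the gas phase and every barrier as measured from the separated molecules. On the barriers, the blind forecast that the barriers would rise in the order the endo substituted carbon at nitrogen path, the exo substituted carbon at nitrogen path, the exo substituted carbon at carbon path and the endo substituted carbon at carbon path does not hold: in rising order of the barrier in electronic energy above the separated molecules at ωB97M-V/def2-TZVP//B3LYP-D3(BJ)/def2-SVP in the gas phase: the exo substituted carbon at nitrogen path, 6.9 kcal/mol; the endo substituted carbon at nitrogen path, 8.9 kcal/mol, and the endo substituted carbon at carbon path, 9.4 kcal/mol, about the same; the exo substituted carbon at carbon path, 12.0 kcal/mol.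

Now walk along each path to its saddle point. How far have the new bonds come there? By bond order is meant the Wiberg bond order in the IAO basis, at B3LYP-D3(BJ)/def2-SVP. Start with C2-C4 at 2.07 Å and N7-C9 at 2.47 Å at the transition state of the exo substituted carbon at nitrogen path. At the transition state of the exo substituted carbon at nitrogen path, N7-C9 is less advanced than C2-C4. On average the two forming bonds stand at 33% of their change in bond order at the transition state of the exo substituted carbon at nitrogen path. Next comes C2-C9 at 2.19 Å and N7-C4 at 2.18 Å at the transition state of the endo substituted carbon at carbon path. C2-C9 and N7-C4 are about equally far along at the transition state of the endo substituted carbon at carbon path. On average the two forming bonds stand at 37% of their change in bond order at the transition state of the endo substituted carbon at carbon path. Then you reach C2-C9 at 2.16 Å and N7-C4 at 2.21 Å at the transition state of the exo substituted carbon at carbon path. On average the two forming bonds stand at 38% of their change in bond order. You close the round with C2-C4 at 2.06 Å and N7-C9 at 2.49 Å at the transition state of the endo substituted carbon at nitrogen path. At the transition state of the endo substituted carbon at nitrogen path, N7-C9 is less advanced than C2-C4. On average the two forming bonds stand at 34% of their change in bond order at the transition state of the endo substituted carbon at nitrogen path.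

Now put the two paths with the substituted carbon at nitrogen side by side. The exo substituted carbon at nitrogen path is favoured over the endo substituted carbon at nitrogen path, of the paths computed. In the calculation, the barrier in electronic energy above the separated molecules at ωB97M-V/def2-TZVP//B3LYP-D3(BJ)/def2-SVP in the gas phase of the exo substituted carbon at nitrogen path lies 2.0 kcal/mol below that of the endo substituted carbon at nitrogen path. Set against the endo path on the carbon side, the barrier in electronic energy above the separated molecules at ωB97M-V/def2-TZVP//B3LYP-D3(BJ)/def2-SVP in the gas phase of the exo substituted carbon at nitrogen path lies 2.5 kcal/mol below that of the endo substituted carbon at carbon path. Between the two exo paths, the barrier in electronic energy above the separated molecules at ωB97M-V/def2-TZVP//B3LYP-D3(BJ)/def2-SVP in the gas phase of the exo substituted carbon at carbon path lies 5.1 kcal/mol above that of the exo substituted carbon at nitrogen path.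

What sets these saddle points apart? Do they sit nearer the reactants or the products? The transition state is early in all four paths. How evenly do the two new bonds grow? The calculation ranks the paths this way, in rising order of the synchronicity at the transition state: the exo substituted carbon at nitrogen path, 0.62, and the endo substituted carbon at nitrogen path, 0.64, about the same; the exo substituted carbon at carbon path, 0.90, and the endo substituted carbon at carbon path, 0.94, about the same. And the products at the end of each path? In rising order of the reaction energy in electronic energy between the separate, relaxed molecules of the two sides at ωB97M-V/def2-TZVP//B3LYP-D3(BJ)/def2-SVP in the gas phase: the endo substituted carbon at carbon path, -46.3 kcal/mol, and the exo substituted carbon at carbon path, -46.3 kcal/mol, and the endo substituted carbon at nitrogen path, -46.0 kcal/mol, and the exo substituted carbon at nitrogen path, -46.0 kcal/mol, about the same.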